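We start with the groups on the reacting atoms in `CO/[CH:3]=[CH:4]/[CH:9]=[CH2:2].C[C:8]([N+](=O)[O-])=[CH2:1]>>CO[C@H:3]1[CH:4]=[CH:9][CH2:2][C@:8](C)([N+](=O)[O-])[CH2:1]1`: a methoxy group on C3, a nitro group and a methyl group on C8, while C2 and C1 are methylene ends. As drawn, from left to right, this step is a Diels-Alder reaction. C2-C8 and C3-C1 form as new bonds. C9-C4 rises to a double bond, and C2-C9, C4-C3 and C8-C1 each drop to a single bond. At the transition state the reacting atoms form a ring of six atoms, exo with the nitro group as the reference.

How high is that saddle point? And when we say the barrier, which number do we mean? Let us fix our convention: the level is ωB97M-V/def2-TZVP//B3LYP-D3(BJ)/def2-SVP in the gas phase and the energies are given in electronic energy, unless something else is named; a barrier is counted from the separated molecules. For this saddle point we start with an 18.6 kcal/mol barrier in electronic energy above the separated molecules at ωB97M-V/def2-TZVP//B3LYP-D3(BJ)/def2-SVP in the gas phase.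

Now we walk through the kinds of energy. Next on the board goes a 20.0 kcal/mol barrier in electronic energy with zero-point energy above the separated molecules at ωB97M-V/def2-TZVP//B3LYP-D3(BJ)/def2-SVP in the gas phase. Enthalpy brings a 19.3 kcal/mol barrier in enthalpy above the separated molecules at ωB97M-V/def2-TZVP//B3LYP-D3(BJ)/def2-SVP in the gas phase. The harmonic free energy comes out as a 33.4 kcal/mol barrier in free energy (harmonic, 1 atm) above the separated molecules at ωB97M-V/def2-TZVP//B3LYP-D3(BJ)/def2-SVP in the gas phase.

Then the soft vibrations. The treatment of low modes after Grimme places the entropy of each vibration between that of a harmonic oscillator and that of a free rotor, the closer to the rotor the softer the vibration, and it keeps zero-point energy and enthalpy harmonic. With that treatment we write a 33.8 kcal/mol barrier in free energy (low modes after Grimme, 1 atm) above the separated molecules at ωB97M-V/def2-TZVP//B3LYP-D3(BJ)/def2-SVP in the gas phase.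

What about the standard state? The harmonic treatment at the molar standard state gives a 31.5 kcal/mol barrier in free energy (harmonic, 1 M) above the separated molecules at ωB97M-V/def2-TZVP//B3LYP-D3(BJ)/def2-SVP in the gas phase. Grimme's treatment at that standard state gives a 31.9 kcal/mol barrier in free energy (low modes after Grimme, 1 M) above the separated molecules at ωB97M-V/def2-TZVP//B3LYP-D3(BJ)/def2-SVP in the gas phase.

From where do we count? Taking the other zero, we find a 20.6 kcal/mol barrier in electronic energy above the complex of the two partners at ωB97M-V/def2-TZVP//B3LYP-D3(BJ)/def2-SVP in the gas phase. For the free energy with Grimme's treatment, we find a 23.8 kcal/mol barrier in free energy (low modes after Grimme, 1 atm) above the complex of the two partners at ωB97M-V/def2-TZVP//B3LYP-D3(BJ)/def2-SVP in the gas phase.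

How far apart do the two zeros lie? Counted from the complex of the two partners the barrier in electronic energy at B3LYP-D3(BJ)/def2-SVP in the gas phase is 4.1 kcal/mol higher than counted from the separated molecules. Keep basis-set superposition in mind: with a double-zeta basis, partners that sit close use each other's basis functions, so the complex and the saddle point both come out a few kcal/mol too low relative to the separated molecules.

Where does the step lead? We also have a -37.4 kcal/mol reaction energy in electronic energy between the minima at the two ends of the path at B3LYP-D3(BJ)/def2-SVP in the gas phase. The step has a -42.4 kcal/mol reaction energy in electronic energy between the minima at the two ends of the path at ωB97M-V/def2-TZVP//B3LYP-D3(BJ)/def2-SVP in the gas phase.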